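The reactant `O=[CH:1][CH2:8][NH:9][N:6]=[O:5]` is a short chain. At one end stands an aldehyde group whose carbon is C1. C1 is bonded to the methylene carbon C8, C8 to the nitrogen N9, which carries one hydrogen, and N9 to the nitroso group made of N6 and O5. The labelled reaction is `O=[CH:1][CH2:8][NH:9][N:6]=[O:5]>>[O-]/[CH:1]=[O+:5]\[N:6]=[NH+:9]/[CH2-:8]`.

What must happen can be read from the two drawings. C1-O5 forms, and C8-C1 breaks. The formyl carbon thus leaves the methylene carbon and ends up on the nitroso oxygen. The product `[CH2-:8]/[NH+:9]=[N:6]\[O+:5]=[CH:1]/[O-]` is drawn as an open chain with four formal charges: negative on C8 and on the former carbonyl oxygen, positive on N9 and on O5. At the transition state the reacting atoms C1, C8, N9, N6 and O5 make up a ring of five atoms.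

What would one expect from these structures alone? The forecaster reasoned that the lone pairs on O5 and the electrophilic carbon C1 should make the new carbon-oxygen bond the opening event. It thought that C8-C1 would lengthen only once C1-O5 was substantially made, since the departing methylene end would be stabilised only by N9 turning iminium-like. The path was therefore expected to run in two stages, bond making and then bond breaking. The forecaster argued that nothing in the reactant should stabilise so charge-separated a product, so the transition state was expected to be late. The forecaster judged that cutting an unactivated carbon-carbon bond with only a weakly nucleophilic oxygen as compensation should cost very much energy.

Two conventions are needed for walking along the path. For the energies, unless something else is named, an energy here is an electronic energy at B3LYP-D3(BJ)/def2-SVP in the gas phase, and a barrier is counted from the minimum at the reactant end of the path. For the bonds, the charges are IAO charges and the bond orders are of Wiberg's kind, in the IAO basis.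

Where do the atoms stand at the start of the stretch? Look at the distance from the nitroso oxygen to the formyl carbon and at the bond that holds this carbon to the methylene group: 2% into the stretch of the path in which the bonds change, the electronic energy at B3LYP-D3(BJ)/def2-SVP in the gas phase stands at 2.6 kcal/mol above the minimum at the reactant end of the path; C1-O5 is 2.30 Å long (bond order 0.10), C8-C1 is 1.54 Å long (0.94).

The next thing to look at is the other end of the stretch, with the same two contacts in view. There, 98% into that stretch the energy stands at 34.8 kcal/mol; C1-O5 is 1.40 Å long (bond order 0.97), C8-C1 is 2.55 Å long (0.05).

How are the two changes spaced in between? C1-O5 is half changed at 61% of the stretch of the path in which the bonds change, and C8-C1 is half changed at 64% of that stretch. Now the sequence. The blind forecast that C1-O5 would change before C8-C1 along the path does not hold: along the path C1-O5 and C8-C1 change together. As for the number of stages, the forecast that the path would run in two stages does not hold: along the path the bonds change in one stage.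

Where on this stretch does the top of the path lie? In the calculation, the transition state comes at 75% of the stretch of the path in which the bonds change, and C8-C1 and C1-O5 are about equally far along at the transition state. The blind forecast that the transition state would be late holds: judged by how far the bond changes have come, the transition state is late.

How high is that top? The path itself has a barrier of 44.4 kcal/mol in electronic energy above the minimum at the reactant end of the path at B3LYP-D3(BJ)/def2-SVP in the gas phase. A single-point energy on the same geometries yields a barrier of 47.7 kcal/mol in electronic energy above the minimum at the reactant end of the path at ωB97M-V/def2-TZVP//B3LYP-D3(BJ)/def2-SVP in the gas phase. On the height, the blind forecast of 65.0 kcal/mol for the barrier in electronic energy above the minimum at the reactant end of the path at B3LYP-D3(BJ)/def2-SVP in the gas phase was 20.6 kcal/mol too high.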